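Which bonds are new in this step, and what stands at each reacting atom?

Look at what sits on the reacting atoms in `C/[N+:1]([CH2-:2])=[CH:9]\C#N.COC(=O)[CH:7]=[CH2:3]>>COC(=O)[C@@H:7]1[C@H:9](C#N)[N:1](C)[CH2:2][CH2:3]1`: C9 carries a cyano group, C7 carries an ester group, and N1, the atom next to C9 and C2, carries a methyl group. As drawn, from left to right, this step is a 1,3-dipolar cycloaddition of an azomethine ylide to an alkene. The azomethine ylide `[CH2-:2]/[N+:1](C)=[CH:9]/C#N` has N1 in the middle, with a formal positive charge, a double bond to C9 and a single bond to C2, a methylene end with a formal negative charge. The alkene `[CH2:3]=[CH:7]C(=O)OC`, methyl acrylate, has the double bond C7-C3: C3 is a methylene end, and C7 holds one hydrogen beside the ester group. The product `COC(=O)[C@H:7]1[CH2:3][CH2:2][N:1](C)[C@H:9]1C#N` is a neutral saturated ring of five atoms, four carbons and one nitrogen. Two bonds form: C9-C7 joins the carbon bearing the cyano group to the carbon bearing the ester group, and C2-C3 joins the two methylene ends. No bond is drawn as breaking. C7-C3 drops to a single bond, and the double bond from N1 to C9 is a single bond on the product side. C7 and C9 are each drawn with a definite configuration and each hold one hydrogen.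

By reaction energy is meant the difference between the separate, relaxed molecules of the two sides; one set of geometries, optimised at B3LYP-D3(BJ)/def2-SVP, serves both levels; the comparison is of electronic energies in the gas phase. From B3LYP-D3(BJ)/def2-SVP to B3LYP-D3(BJ)/def2-TZVP this step's reaction energy goes from -56.6 kcal/mol to -50.0 kcal/mol: a shift of +6.6 kcal/mol. Over 449 counted steps of this class, shifts run from +5.9 kcal/mol to +8.0 kcal/mol in eight cases of ten, with a median of +6.7 kcal/mol; this step is among those counted and lies inside that span. As to a further step of the class, the estimate of the reaction energy at B3LYP-D3(BJ)/def2-TZVP is the value at B3LYP-D3(BJ)/def2-SVP plus 6.7 kcal/mol, allowing 1.3 kcal/mol (how far the span above reaches from its median); that margin is on the change of level alone. Applied to this step, the rule turns -56.6 kcal/mol into -49.9 kcal/mol (plus 6.7 kcal/mol); the calculation at B3LYP-D3(BJ)/def2-TZVP has -50.0 kcal/mol, 0.1 kcal/mol away, inside the margin. With the geometries unchanged, a better level, ωB97M-V/def2-TZVP, gives this step a reaction energy of -64.3 kcal/mol.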